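A: All the forecaster had was the drawn reaction, the bonds that change, the level and the medium; it saw no number of the calculation. The reaction is `C/[CH:4]=[CH:2]\[CH:7]=[CH:8]/O>>C[CH:4]1[CH:8](O)[CH:7]=[CH:2]1`.

B: What can be read off that drawing?

A: An open chain of four carbons. C4 carries the methyl group and is joined by a double bond to C2. C2 is joined to C7 by a single bond, C7 is joined to C8 by a double bond, and C8 bears the hydroxyl group. C4 and C8 are the two ends of the chain.

B: And on the right-hand side?

A: C8-C4 forms and closes a four-membered ring. C8-C7 and C2-C4 drop to single bonds, and C7-C2 rises to a double bond.

B: How did the forecaster get from there to a barrier?

A: It reasoned that the ring would cost energy and that the open diene would lose its conjugation. It concluded that the closure should be uphill. It then argued that the barrier should equal that of the reverse opening plus the uphill amount.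

B: Could the two groups shift that estimate?

A: The forecaster judged that the hydroxyl group and the methyl group would ease the transition state slightly. It concluded that the barrier would be a little under that of the unsubstituted chain.

B: What about the geometry?

A: The forecaster expected C8-C4 to be long and partially formed at the saddle point. It reasoned that an uphill step would give a transition state close to the ring, and that this point would lie late on the path.

B: Then to the calculation. What is the energy convention?

A: What follows is electronic energy at ωB97M-V/def2-TZVP on geometries from B3LYP-D3(BJ)/def2-SVP in the gas phase wherever nothing else is named, with each barrier counted from the minimum at the reactant end of the path.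

B: What separates the two ends?

A: The closure comes with a reaction energy in electronic energy between the minima at the two ends of the path at ωB97M-V/def2-TZVP//B3LYP-D3(BJ)/def2-SVP in the gas phase that comes to 9.9 kcal/mol.

B: And the climb?

A: The step faces a barrier in electronic energy above the minimum at the reactant end of the path at ωB97M-V/def2-TZVP//B3LYP-D3(BJ)/def2-SVP in the gas phase that comes to 59.6 kcal/mol. The blind forecast of 41.0 kcal/mol for the barrier in electronic energy above the minimum at the reactant end of the path at ωB97M-V/def2-TZVP//B3LYP-D3(BJ)/def2-SVP in the gas phase came out 18.6 kcal/mol too low.

B: What does the path look like?

A: Along the path the bonds change in one stage, with a single imaginary frequency of 648i cm-1.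

B: How long is the new bond at the top?

A: The optimised structure has C8-C4 at 2.26 Å at the transition state. The forecast of 2.15 Å for C8-C4 came out 0.11 Å too short, which counts as a hit.

B: Where does that bond end up?

A: Next comes C8-C4 at 1.58 Å at the product end of the path.

B: How far have the bonds come, and what do the two ends of the chain carry?

A: For both questions, the bond orders are of Wiberg's kind, in the IAO basis and the charges are IAO charges, at B3LYP-D3(BJ)/def2-SVP. C8 carries a charge of 0.06 e on C8 at the reactant end of the path and a charge of 0.08 e on C8 at the transition state. C4 carries a charge of -0.12 e on C4 at the reactant end of the path and a charge of -0.13 e on C4 at the transition state.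

B: And the bond orders?

A: The new bond shows a C8-C4 bond order of 0.51. The three bonds of the old chain show a C8-C7 bond order of 1.32, a C7-C2 bond order of 1.57 and a C2-C4 bond order of 1.36. C8-C4 has made 50% of its change in bond order.

B: Where on the path does that place the saddle point?

A: The blind forecast that the transition state would be late does not hold: the transition state is central.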